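Let us put the structures on the board: `Clc1c2c(nc([CH:8]=[CH2:5])n1)n(cn2)Cc1ccccc1.C[N:3](C)[CH2:9]>>n1c(Cl)c2c(n(Cc3ccccc3)cn2)nc1[CH:8][CH2:5][CH2:9][N:3](C)C`. The forecaster reasoned that the lone pair on N3 should donate into the singly occupied orbital on C9. That would make the dimethylaminomethyl radical strongly nucleophilic. We take its thinking one structure at a time. It judged the substrate an electron-poor alkene, given a vinyl group between two ring nitrogens and a withdrawing chloro substituent. The polar match should then be very good, and charge should flow from the radical into the ring at the transition state. Attack at the unsubstituted terminus C5 should be easy, and the forecaster expected the unpaired electron on C8 to be delocalised into the ring. A new sigma bond in place of a pi bond should make the step strongly exothermic. The forecaster concluded that the transition state would be early and the forming C5-C9 bond long.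

The barrier took a second thought. The forecaster expected polar assistance to make the intrinsic barrier low. In the gas phase the two partners should first bind through dispersion and donor-acceptor contact. The forecaster pictured the radical perhaps lying over the ring. Bringing C9 over C5 should give up part of that binding, and that loss should add to the barrier.

Now we read the board again. In kind, the step is an attack of a carbon radical at the methylene end of a vinyl arene. The bond C5-C9 forms, and C5-C8 turns into a single bond. On the right of the arrow, C5 is bonded to both C8 and C9.

We begin with the vinyl bond, which shows C5-C8 of length 1.33 Å at the reactant end, a C5-C8 distance of 1.35 Å in the transition structure and a C5-C8 distance of 1.48 Å at the end of the path. The carbon-nitrogen bond of the radical has N3-C9 at 1.38 Å at the path's start, an N3-C9 distance of 1.36 Å at the saddle and an N3-C9 distance of 1.45 Å at the product end of the path. The new bond shows C5-C9 at 1.56 Å at the path's end. The transition state has a C5-C9 distance of 2.41 Å at the saddle. The guess of 2.37 Å for C5-C9 ended up 0.04 Å too short.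

We turn to the energies. The scale is gas-phase electronic energy, from the partners' complex. The origin of the coordinates and energies is OrbMol v2 (a neural network potential). For the step as a whole we write down a reaction energy that comes to -19.9 kcal/mol between the path's two minima. For the transition state we write down a barrier that comes to 5.3 kcal/mol. The blind guess of 5.0 kcal/mol for the barrier came out 0.3 kcal/mol too low. The barrier is counted from a single conformer and arrangement of the partners, and a lower one is not ruled out. The potential aims to copy ωB97M-V in def2-TZVPD.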